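Study note, one step, one forecast. On seeing `FC(c1n(CC)c2c(n1)cc([c:7]([Cl:2])c2)Cl)(F)F.c1ccn[n-:5]1>>[n:5]1(-[c:7]2cc3n(CC)c(nc3cc2Cl)C(F)(F)F)cccn1.[Cl-:2]`, the forecaster thought that the benzene ring would need its activation from the fused ring, with no nitro-type group on it. The drawing shows an attack of an anionic nucleophile at a halogen-bearing aromatic carbon. Two bonds change: C7-N5 forms and C7-Cl2 breaks.

The forecaster reasoned that C7 sat para to the ring-fusion carbon bearing the imine-like nitrogen, and that negative charge there could spread toward the trifluoromethyl group. The forecaster thought the neighbouring chlorine would add inductive help and that the ethyl-bearing nitrogen would work mildly against attack. It judged the arene moderately electron-poor. The forecaster expected the pyrazolide to be a fairly weak anion that would give up much of its charge stabilisation on attack. It reasoned that contacts between the anion and the ring hydrogens would lower the reference energy and raise the barrier. The forecaster argued that the bare anion would stay reactive and that chloride would be a much more stable anion. It inferred a barrier from this balance.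

For the geometry, the forecaster pictured C7-N5 substantially formed but longer than a normal aryl-nitrogen bond. It expected C7-Cl2 to be stretched moderately beyond its usual length, because attack should come before the departure of chloride.

The neural network potential OrbMol v2 gave the energies and coordinates. The zero is the two partners' complex, with gas-phase electronic energy. Wiberg bond orders and charges come from GFN2-xTB.

This step has a barrier that comes to 26.0 kcal/mol. The blind guess of 23.0 kcal/mol for the barrier turned out 3.0 kcal/mol too low. Next comes a -32.3 kcal/mol reaction energy from one end of the path to the other, the products lying together as one complex. As for charge, the pyrazolide has given up electron density at the saddle point, and the substrate has taken up electron density at the transition state. The start is one located arrangement of the partners, in one conformer, which need not be the lowest.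

Now the two changing bonds at the transition state. The computation returns a C7-N5 bond order of 0.47 in the transition state beside a C7-Cl2 bond order of 0.90.

Distances next, beginning with the new bond. The product side has C7-N5 of length 1.42 Å at the path's end, and the saddle point has C7-N5 measuring 1.88 Å at the transition state. The guess of 1.78 Å for C7-N5 lay 0.10 Å too short.

On the chloride side, the reactant shows C7-Cl2 at 1.74 Å in the path's first minimum, and the optimised saddle point has C7-Cl2 at 1.80 Å at the saddle. The guess of 2.05 Å for C7-Cl2 turned out 0.25 Å too long. The potential aims to copy ωB97M-V with def2-TZVPD. A shift fitted to DFT on steps of this kind lowered the energy of the saddle point by three tenths of a kcal/mol.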